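What happens to the bonds in `C/[N:3]=[C:4](\C)[O:9][C:6](=O)C(F)F>>C[N:3]([C:4](C)=[O:9])[C:6](=O)C(F)F`, and how high is the barrier?

The forecaster reasoned that the acyl carbon C6 would migrate from O9 to N3. The step drawn here, read from left to right, is a Mumm rearrangement.

Let us read the drawing together. In the reactant C4 carries a methyl group, a double bond to N3 and a single bond to O9. O9 is joined to C6, which bears a carbonyl oxygen and the difluoromethyl group, and N3 carries the second methyl group. In the product N3 is bonded to C4, to C6 and to its methyl group. So N3-C6 forms and O9-C6 breaks, while C4-N3 drops to a single bond and C4-O9 rises to a double bond.

The forecaster pictured the lone pair on N3 attacking C6 as the O9-C6 bond lengthened. The forecaster reasoned that N3 and O9 would bracket C6 in a tight ring, with both attached to C4. The forecaster expected the product to lie well below the reactant, and it argued that this spoke against a late transition state. The tight ring should keep the transition state from being very early. The forecaster concluded that the transition state would be central, with both partial bonds stretched. The forecaster expected N3-C6 to be the longer of the two. The forecaster reasoned that the migration would have no second molecule to assist it in the gas phase, and it judged that this would make the step costly. It thought the difluoromethyl group would make C6 a good electrophile and trim that cost a little.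

Now to the calculation, and to the geometry before anything else. The path opens with an O9-C6 distance of 1.36 Å at the reactant end of the path. The optimised saddle point has an O9-C6 distance of 1.62 Å at the transition state, and the forecast of 1.72 Å for O9-C6 came out 0.10 Å too long, which counts as a hit. Turning to the bond that forms, the path ends with an N3-C6 distance of 1.41 Å at the product end of the path, and the saddle point has an N3-C6 distance of 1.81 Å at the transition state. The forecast of 1.92 Å for N3-C6 came out 0.11 Å too long, which counts as a hit.

How high is that saddle point? For the energies, unless something else is named, an energy here is an electronic energy at ωB97X-D/def2-TZVP on geometries from B3LYP-D3(BJ)/def2-SVP in the gas phase, and a barrier is counted from the minimum at the reactant end of the path. With the saddle point and the minima on both sides kept as optimised at B3LYP-D3(BJ)/def2-SVP, the barrier in electronic energy above the minimum at the reactant end of the path in the gas phase comes to 11.6 kcal/mol at B3LYP-D3(BJ)/def2-SVP, 13.7 kcal/mol at M06-2X/6-311+G(d,p), 14.5 kcal/mol at M06-2X/6-31G(d), 12.2 kcal/mol at ωB97M-V/def2-TZVP and 12.0 kcal/mol at ωB97X-D/def2-TZVP. On the height of the barrier, the blind forecast of 29.0 kcal/mol for the barrier in electronic energy above the minimum at the reactant end of the path at ωB97X-D/def2-TZVP//B3LYP-D3(BJ)/def2-SVP in the gas phase came out 17.0 kcal/mol too high.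

How far have the bonds come at that point? By bond order is meant the Wiberg bond order in the IAO basis, by charge the IAO charge, at B3LYP-D3(BJ)/def2-SVP. The saddle point carries an N3-C6 bond order of 0.47 at the transition state and an O9-C6 bond order of 0.61. The two bonds around C4 stand at a C4-O9 bond order of 1.22 and a C4-N3 bond order of 1.58. N3-C6 has made 42% of its change in bond order, and O9-C6 has made 41% of its change in bond order. N3-C6 and O9-C6 are about equally far along at the transition state, with a synchronicity of 0.99 at the transition state. The blind forecast that the transition state would be central holds: this is a central transition state.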